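Start where the forecaster started. It was given the two structures, the bonds that change, the level and the medium, and it saw no number from the calculation: no energy, no length, no bond order. You have the same view, so here is the step as drawn: `C[O:1][C@@H:6](O)[C@@H:3]1O[C@H:8]1C>>C[O:1][C@@H:3]1O[C@@H:8](C)[C@@H:6]1O`.

Read the left side with me. C6 carries the methoxy oxygen O1 and a hydroxyl group, and it is joined to C3. C3 and C8 share a three-membered epoxide ring with the ring oxygen, and C8 carries a methyl group. What has to change? C6-C8 forms and C3-O1 forms, while C3-C8 breaks and C6-O1 breaks. So O1 moves from C6 to C3, and C8 moves from C3 to C6. The three-membered ring opens, and a four-membered ring of C3, the ring oxygen, C8 and C6 closes.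

What would you make of that with no numbers? The forecaster reasoned that exchanging two sigma bonds in one event should be costly, with poor overlap at the migrating ends. It reasoned that the lone pair of the hydroxyl group on C6 would ease the loss of the methoxy group. The ring oxygen should likewise ease matters at C3, and the methyl group should do so at C8. The forecaster concluded that these aids would bring the barrier under that of a bare hydrocarbon shift. The forecaster reasoned that the carbon shift would be the more advanced event. The forecaster expected both forming bonds to be long and partial, with C6-C8 shorter than C3-O1. The forecaster judged that the transition state would lie midway between reactant and product.

Now to the calculation. Energies are given in electronic energy at ωB97M-V/def2-TZVP//B3LYP-D3(BJ)/def2-SVP in the gas phase, unless something else is named, and a barrier is counted from the minimum at the reactant end of the path. How high is the pass? The computed path has a barrier of 95.6 kcal/mol in electronic energy above the minimum at the reactant end of the path at ωB97M-V/def2-TZVP//B3LYP-D3(BJ)/def2-SVP in the gas phase. The blind forecast of 38.0 kcal/mol for the barrier in electronic energy above the minimum at the reactant end of the path at ωB97M-V/def2-TZVP//B3LYP-D3(BJ)/def2-SVP in the gas phase lies 57.6 kcal/mol under the calculated value. And the two ends of the path? Between them stands a reaction energy of -1.4 kcal/mol in electronic energy between the minima at the two ends of the path at ωB97M-V/def2-TZVP//B3LYP-D3(BJ)/def2-SVP in the gas phase.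

Next, the geometry of the saddle point, beginning with the carbon-carbon bond that forms. The optimised structure has C6-C8 at 2.40 Å at the transition state, on the way to C6-C8 at 1.55 Å at the product end of the path. The blind forecast of 2.10 Å for C6-C8 at the transition state is 0.30 Å shorter than the calculated value. What about the new bond to oxygen? Here the structure has C3-O1 at 1.85 Å, on the way to C3-O1 at 1.40 Å at the product end of the path. The blind forecast of 2.25 Å for C3-O1 at the transition state is 0.40 Å longer than the calculated value. The two bonds that break begin at C3-C8 at 1.47 Å at the reactant end of the path and C6-O1 at 1.41 Å. They then stand at C3-C8 at 1.80 Å at the transition state and C6-O1 at 2.28 Å.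

How far has each bond come? Bond orders are Wiberg bond orders in the IAO basis and charges are IAO charges, at B3LYP-D3(BJ)/def2-SVP. Take the forming pair, which carries a bond order of 0.22 for C6-C8 at the transition state and a bond order of 0.38 for C3-O1. C6-C8 has covered 23% of the way to its product bond order, and C3-O1 has covered 37% of the way to its product bond order. The breaking pair retains a bond order of 0.43 for C3-C8 and a bond order of 0.20 for C6-O1. C3-C8 has covered 57% of the way to its product bond order, and C6-O1 has covered 83% of the way to its product bond order. Which change has gone furthest? C6-O1 is further along than C3-C8 at the transition state, and along the path C6-C8 lags behind C6-O1. The blind forecast that the carbon shift would be the more advanced event does not hold: the methoxy shift is ahead. Along the path the bonds change in one stage. And the structure as a whole? On average the four forming and breaking bonds stand at 50% of their change in bond order at the transition state, with a synchronicity of 0.73 at the transition state. The blind forecast that the transition state would be central holds: this is a central transition state.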